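What barrier does the step `C=C1[CH-:7][C@H:2](N)[N+:6]1=C>>C=C(/[CH:7]=[CH:2]/N)[N:6]=C` carry, with C2-N6 to be broken and C7-C2 to rise to a double bond? In this step a carbon-nitrogen bond breaks and a carbon-carbon single bond becomes a double bond; the steps of its class, steps that start from one molecule, taken from a public data set and computed anew, all share this pattern of bonds between the same elements. Of a structure only the changing bonds, and which of them have an atom in common, decide on membership; 10 non-hydrogen atoms is the largest member's size.

The reactant `C=C1[CH-:7][C@H:2](N)[N+:6]1=C` is a four-membered ring of C7, C2, N6 and one unlabelled carbon. That unlabelled carbon is bonded to both C7 and N6, and a double bond links it to a methylene group outside the ring. C7 carries one hydrogen and the formal negative charge. C2 is a stereocentre with one hydrogen and an amino group. N6 carries the formal positive charge and a double bond to a second methylene group outside the ring. The two formal charges leave the molecule neutral as a whole. C2-N6 is the ring bond from the carbon with the amino group to the positive nitrogen, and C7-C2 is the ring bond beside it, the two sharing C2. The product `C=C(/[CH:7]=[CH:2]/N)[N:6]=C` is an open chain with no ring and no formal charge. Its new feature is the double bond C7-C2, drawn trans, with C2 bearing the amino group and one hydrogen, C7 bearing one hydrogen, and N6 now a neutral nitrogen with no bond to C2.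

The two barriers are taken from the minimum at the reactant end of the path; one level serves throughout, B3LYP-D3(BJ)/def2-SVP in the gas phase, for geometries and harmonic frequencies too; in this class one molecule passes through the saddle point. Vibrations keep half a quantum each even at absolute zero: the zero-point energy; its change on the way to the saddle point goes into the barrier. This step's barrier is 1.1 kcal/mol in electronic energy and 0.4 kcal/mol with zero-point energy: a correction of -0.7 kcal/mol. Four in five of 74 counted steps of the class show a correction from -1.4 kcal/mol to -0.7 kcal/mol, median -1.1 kcal/mol; this step's correction lies at the upper end of that range. On a further step of the class take 1.1 kcal/mol off the electronic barrier and keep a margin of 0.4 kcal/mol: that held in at least four of five counted steps. 1.1 kcal/mol less 1.1 kcal/mol leaves 0.0 kcal/mol; computed: 0.4 kcal/mol; the gap, 0.4 kcal/mol, lies inside the margin.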